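I make molecules and do not compute them, so I begin with the drawing. Before anything changes, the molecule is `[H]/N=C(\ON)OC=C`, and with labels it reads `[H]/[N:5]=[C:6](/[O:9][CH:7]=C)[O:4]N`. Everything hangs on one carbon, C6. It is doubly bonded to the nitrogen N5, which carries one hydrogen. Besides that it has two single bonds to oxygen. One oxygen, O4, carries an amino group. The second oxygen, O9, carries a vinyl group and is attached to it at C7, the inner carbon of the carbon-carbon double bond. The drawing is an open chain, and every atom in it is neutral.

An atom keeps its label through the whole chain. Among like atoms of a molecule, which one carries a label on is our convention, no finding. From the first structure to the last, by the labels: C7-O4 is there at the end and was not at the start; C7-O9 and C6-O4 were there at the start and are not at the end; C7-N5 forms and breaks again on the way.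

That is the balance of the two steps, and it raises plain questions. What molecule sits between the two ends? How high is the barrier of each step? How long are the changing bonds at each saddle point, and what bond orders do they have? Where does the last side lie against the starting molecule?

Take the first step. In step 1 C7-N5 forms and C7-O9 breaks. The molecule that this gives is `C=CNC(=O)ON`, with labels `C=[CH:7][NH:5][C:6](=[O:9])[O:4]N`. Read the drawing atom by atom. N5 now has three partners: its hydrogen, C6 and the vinyl carbon C7. O9 has one partner, C6. C6-N5 drops to a single bond and C6-O9 rises to a double bond. O4 and its amino group sit untouched on C6, and the vinyl double bond is drawn where it was. The atoms are those of the reactant, so the two drawings are isomers. In everyday terms the product is a carbamate, with the vinyl group on its nitrogen and the amino group on its oxygen. At the saddle point the reacting atoms, C7, O9, C6 and N5, form a ring of four atoms. How high does that ring stand?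

What is given here are electronic energies, without zero-point or thermal corrections, at B3LYP-D3/TZVP in the gas phase, and a barrier counts from the side before its step, each molecule optimised on its own. The energies are the RGD1 data set's own, at B3LYP-D3/TZVP; the set tied each saddle point to its reaction by a trained classifier and reports no path followed from any of them at a DFT level; bond orders and charges are ours, at B3LYP-D3(BJ)/def2-SVP on its geometries. The data set lists step 1 in the opposite direction: there the side told here as the reactant is listed as the product, and the barrier told here is counted from the data set's own energies of the saddle point and of that side.

For this move of the vinyl group the calculation finds a barrier of 45.7 kcal/mol for step 1. The step comes with a reaction energy of -30.4 kcal/mol for step 1. What do the two bonds to C7 look like at the top? The optimised structure has lengths of 1.81 Å for C7-O9 and 1.91 Å for C7-N5 at the saddle point of step 1. A word on the measure that comes next: bond orders are Wiberg bond orders in the IAO basis and charges are IAO charges, at B3LYP-D3(BJ)/def2-SVP on the data set's geometries. On that measure the saddle point shows a bond order of 0.49 for C7-O9 at the saddle point of step 1 and a bond order of 0.47 for C7-N5. The two bonds that make up the remainder of the ring come out with a bond order of 1.50 for C6-N5 and a bond order of 1.27 for C6-O9.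

Now the second step, whose reactant is the carbamate just drawn. By its label, C7 is the vinyl carbon on N5, and O4 is the oxygen that carries the amino group. In step 2 C7-O4 forms and N5-C7 and C6-O4 break. Two molecules result: `N=C=O`, with labels `[O:9]=[C:6]=[NH:5]`, and `C=CON`, with labels `C=[CH:7][O:4]N`. In the one, C6 sits between N5 and O9 with a double bond to each. N5-C6 rises to a double bond, and N5 has one hydrogen as its only further partner. The double bond between C6 and O9 is drawn on both sides of this step. In the second molecule O4 is bonded to C7 and to its amino nitrogen, and the vinyl double bond is drawn as in the reactant. Both products are open chains. At the saddle point the reacting atoms, C7, N5, C6 and O4, form a ring of four atoms.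

The computed price is a barrier of 80.3 kcal/mol for step 2. In the reverse direction stands a reverse barrier of 57.6 kcal/mol for step 2. The step carries a reaction energy of 22.7 kcal/mol for step 2. The geometry of this ring has lengths of 1.72 Å for C7-O4 and 1.91 Å for N5-C7 and 1.59 Å for C6-O4 at the saddle point of step 2. The three bonds carry a bond order of 0.54 for C7-O4, a bond order of 0.46 for N5-C7 and a bond order of 0.62 for C6-O4. Beside them stands a bond order of 1.50 for N5-C6.

That was the last side, and what remains is to put the two steps on one scale.

No number here says that a molecule would take this road. Each step stands in the data set as an entry of its own, and we have laid them end to end: one entry's product is the next entry's reactant, and its energies in the two entries agree within 0.05 kcal/mol.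

On a common scale we have the product of step 1 lying 30.4 kcal/mol below the starting molecule. For the two directions open to that molecule: the way on from the product of step 1, 80.3 kcal/mol to get over step 2's saddle point, is higher than the way back, 76.1 kcal/mol to get over step 1's. For the close of this road: this chain ends 7.7 kcal/mol below the starting molecule. For the top: the saddle point of step 2, 49.9 kcal/mol above the starting molecule, is the highest point of this chain. The bookkeeping behind that figure: the product of step 1 lies 30.4 kcal/mol below the starting molecule; step 2's barrier is 80.3 kcal/mol; so its saddle point lies 49.9 kcal/mol above the starting molecule. And for the two barriers side by side: judged by electronic energy, step 2 is the slowest step of this chain: its barrier, 80.3 kcal/mol, is the largest, and it is also the largest rise to any later saddle point.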